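The forecaster could see two drawn structures, the list of bonds that change, and the method that was to be used. It could not see a single length, bond order or energy from the calculation. The reactant is `C=[C:9](/[N:2]=[N:4]/N)[O:6]C` and the product is `C=[C:9]=[N:2][N:4](N)[O:6]C`.

What can be read off the drawings? A methoxy group sits on C9 through O6. C9 also carries a terminal methylene group and N2, and N2 is doubly bonded to N4, which bears an amino group. In the product the methoxy oxygen stands on N4. C9-O6 breaks and O6-N4 forms. C9-N2 rises to a double bond, and N2-N4 drops to a single bond. The four reacting atoms C9, N2, N4 and O6 close a ring of four atoms at the transition state.

How did the forecaster get from there to a barrier? The forecaster reasoned that a shift of the oxygen across a ring this small would be poorly stabilised. It thought that the amino group should make N4 a reluctant partner for the incoming oxygen. The forecaster judged that the new nitrogen-oxygen bond would be weaker than the carbon-oxygen bond given up. On the cost of the step it expected a high value.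

What did it expect of the saddle point? The forecaster reasoned that the cumulated product should lie above the conjugated reactant, so that the transition state should look like the product. It pictured the breaking bond as largely gone, and it expected the forming bond to be advanced too. Both distances were expected to be stretched to nearly the same value, with the forming contact slightly the shorter.

Now the geometry of the optimised saddle point, beginning with the bond being made. The new contact appears as O6-N4 measuring 1.94 Å at the transition state, and at the end of its journey the structure has O6-N4 measuring 1.45 Å at the product end of the path. On this distance, the blind forecast of 1.90 Å for O6-N4 at the transition state was 0.04 Å too short, which counts as a hit.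

The bond being given up comes next. It starts with C9-O6 measuring 1.36 Å at the reactant end of the path, and the saddle point shows C9-O6 measuring 1.99 Å at the transition state. The forecast of 1.95 Å for C9-O6 was 0.04 Å too short, which counts as a hit.

How far have the bonds changed in electronic terms? A convention is needed: by bond order is meant the Wiberg bond order in the IAO basis, by charge the IAO charge, at B3LYP-D3(BJ)/def2-SVP. In the calculation, O6-N4 has covered 50% of the way to its product bond order at the transition state, while C9-O6 has covered 69% of the way to its product bond order. The two bonds of the backbone show a bond order of 1.68 for C9-N2 and a bond order of 1.11 for N2-N4. Over the pair of reacting bonds, on average the two forming and breaking bonds stand at 59% of their change in bond order. As to where the saddle point stands along the path, the blind forecast that the transition state would be late does not hold: the transition state is central.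

Is the saddle point a proper one, and what moves in it? The frequency analysis yields a single imaginary frequency of 495i cm-1. Within that mode, C9-O6 makes up 82% of the stretching of the two forming and breaking bonds in the imaginary mode.

What does the step cost? For the energies, what follows is electronic energy at ωB97M-V/def2-TZVP on geometries from B3LYP-D3(BJ)/def2-SVP in the gas phase wherever nothing else is named, with each barrier counted from the minimum at the reactant end of the path. The two ends of the path are separated by a reaction energy in electronic energy between the minima at the two ends of the path at ωB97M-V/def2-TZVP//B3LYP-D3(BJ)/def2-SVP in the gas phase that comes to 48.9 kcal/mol. The climb to the saddle point comes out as a 78.7 kcal/mol barrier in electronic energy above the minimum at the reactant end of the path at ωB97M-V/def2-TZVP//B3LYP-D3(BJ)/def2-SVP in the gas phase. Regarding that height, the blind forecast of 45.0 kcal/mol for the barrier in electronic energy above the minimum at the reactant end of the path at ωB97M-V/def2-TZVP//B3LYP-D3(BJ)/def2-SVP in the gas phase was 33.7 kcal/mol too low.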